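The step is drawn in full as `C[NH:9][CH:5](N)[CH:7]=O>>C/[N:9]=[CH:5]/N.O=[CH2:7]`. In this step, as in every member of its class, a carbon-hydrogen bond forms, a carbon-carbon bond breaks, a hydrogen-nitrogen bond breaks and a carbon-nitrogen single bond becomes a double bond; the members are steps that start from one molecule, all from two public data sets and recomputed here. For the class it counts which bonds change and which of them share an atom, nothing else in the molecule; no member has more than 9 non-hydrogen atoms.

The reactant is an open chain with no ring as drawn, and it ends in an aldehyde group. The aldehyde carbon C7 bears the oxygen, one hydrogen and C5. Its neighbour C5 carries one hydrogen, an amino group and N9, and it is the only carbon bonded to both nitrogen atoms. N9 is an amine nitrogen whose three substituents are a methyl group, the hydrogen H9 and C5. H9 stands on N9, and C7, the atom that receives it, lies two bonds from N9 through C5. At the saddle point the reacting atoms C7, C5, N9 and H9 form a ring of four atoms. C5-C7 breaks, and this divides the molecule into two products. N9-H9 breaks, and C7-H9 forms, which gives C7 a second hydrogen and makes that fragment formaldehyde, `C=O`. C5-N9 rises to a double bond, which gives the amidine `C/[N:9]=[CH:5]/N`, with the methyl group on N9 and the amino group on C5.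

One level throughout, B3LYP-D3(BJ)/def2-SVP, gas phase, geometries and harmonic frequencies included; in this class one molecule passes through the saddle point; each barrier is taken from the minimum at the reactant end of the path. The energy that vibrations keep at absolute zero, the zero-point energy, differs between starting point and saddle point: that difference is added to the electronic barrier. For this step the calculation gives 78.0 kcal/mol in electronic energy and 73.9 kcal/mol with zero-point energy: its correction is -4.1 kcal/mol. In the 163 steps counted for this class the median correction is -5.1 kcal/mol, four in five from -6.6 kcal/mol to -3.5 kcal/mol; this step's correction lies inside that range. The rule to carry over: electronic barrier less 5.1 kcal/mol gives the barrier with zero-point energy, within 1.6 kcal/mol for at least four in five counted steps. Applied here the rule yields 72.9 kcal/mol, the calculation 73.9 kcal/mol; that leaves 1.0 kcal/mol, which is inside the margin.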